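How far can the median of a class stand in for one of its members? Notes to myself on one test case.

Start with the drawings. The reactants are `C/C=C(/N)O[C-:1]=[NH2+:7]` and methane, `[CH4:4]`. C1 is drawn with a negative formal charge and a double bond to N7, which carries the positive charge; on its other side C1 is bonded to the oxygen atom of the enamine fragment. The product is `C/C=C(/N)O[CH:1]([NH2:7])[CH3:4]`. Reading one drawing against the other: C1-H4 forms, C1-C4 forms, and C4-H4 breaks. C1-N7 drops to a single bond. C1 goes into the bond between C4 and H4, and C1, C4 and H4 make a three-membered ring at the saddle point, with N7 outside it.

What puts this reaction into a class, and over what is that class counted?

What makes these reactions one class: C1-H4 and C1-C4 form, C4-H4 breaks, and C1-N7 changes its bond order; two reactant molecules; the RGD1 data set, computed anew at B3LYP-D3(BJ)/def2-SVP. Nothing else is shared by rule. The numbers of the class are counted over 36 of the reactions of this class from the RGD1 data set that we have computed anew, each with a path of our own that joins its two ends.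

Before the energies, the convention: what follows is electronic energy at ωB97M-V/def2-TZVP on geometries from B3LYP-D3(BJ)/def2-SVP in the gas phase wherever nothing else is named, with each barrier counted from the complex of the two partners. The anchor is a median barrier of the class of 29.7 kcal/mol in electronic energy above the complex of the two partners. At the bottom end of the spread there is a 10th-percentile barrier of the class of 23.3 kcal/mol. For the other side of the ledger the card has a median reaction energy of the class of -51.1 kcal/mol in electronic energy.

Now the estimate, with nothing yet known about the case itself. As it turned out, the class card's estimate of 29.7 kcal/mol for the barrier in electronic energy above the complex of the two partners at ωB97M-V/def2-TZVP//B3LYP-D3(BJ)/def2-SVP in the gas phase, made without this reaction, came out 18.5 kcal/mol too low. How good is this kind of estimate within the card's own set? That count yields a mean absolute error of 5.3 kcal/mol for the card's own estimate of the barrier in electronic energy (the median of the other members), each member left out in turn.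

Next, the reaction's own energies. For the insertion into methane the calculation finds a 48.2 kcal/mol barrier in electronic energy above the complex of the two partners at ωB97M-V/def2-TZVP//B3LYP-D3(BJ)/def2-SVP in the gas phase. Across the path it comes with a reaction energy of -37.0 kcal/mol in electronic energy between the minima at the two ends of the path at ωB97M-V/def2-TZVP//B3LYP-D3(BJ)/def2-SVP in the gas phase.

Lengths to finish. Where do the three ring bonds stand at the saddle points of the class? The card has a 10th-percentile C1-C4 length of 2.20 Å at the transition states of the class, and for the breaking bond a 10th-percentile C4-H4 length of 1.36 Å and a 90th-percentile C4-H4 length of 1.55 Å. How do the card's length estimates do for this case? For the bond to hydrogen, the class card's estimate of 1.22 Å for C1-H4 at the transition state, made without this reaction, came out 0.06 Å too long. For the carbon-carbon bond, the class card's estimate of 2.29 Å for C1-C4 at the transition state, made without this reaction, came out 0.03 Å too short. For the bond in methane, the class card's estimate of 1.45 Å for C4-H4 at the transition state, made without this reaction, came out 0.16 Å too short. The optimised saddle point itself has 1.16 Å for C1-H4 and 2.32 Å for C1-C4 and 1.61 Å for C4-H4 at the transition state.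

How far has the bonding changed there? A note on the measure: bond orders are Wiberg bond orders in the IAO basis, at B3LYP-D3(BJ)/def2-SVP. By that measure, C1-H4 is further along than C1-C4 at the transition state, and at the transition state, C4-H4 is further along than C1-C4. As for where the saddle point lies on the path, the transition state is late.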